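In `C[C:11]1=[C:8](Br)[C@@H:9]2[O:5][C:4](=O)[C@@:10]1(C(F)(F)F)[CH:2]=[CH:7]2>>O=[C:4]=[O:5].C[c:11]1[c:10](C(F)(F)F)[cH:2][cH:7][cH:9][c:8]1Br` no bond has to be made and two have to be broken, C10-C4 and C9-O5. The reactant is a lactone whose ester group, with carbonyl carbon C4 and ring oxygen O5, spans C10 and C9. Two further links run between C10 and C9: on one side C11 and C8, joined by a double bond, and on the other side C2 and C7, also joined by a double bond. The all-carbon ring of the reactant has six atoms and two double bonds. C10 is a quaternary carbon carrying the trifluoromethyl group, and its ring neighbour C11 carries a methyl group. C9 carries a hydrogen atom, and its ring neighbour C8 carries bromine. C2 and C7 each carry a hydrogen atom. The atoms C4 and O5 leave as carbon dioxide, and O5-C4 rises to a double bond. The carbons that remain make up a new benzene ring, in which C10-C2, C10-C11, C7-C9 and C9-C8 gain double-bond character. C10 now bears the trifluoromethyl group as its one substituent, and C9 bears a hydrogen atom as its one substituent. A card (the numbers of one class's reactions, counted together) of this reaction's class rests on 47 reactions that we have computed ourselves; each is, as drawn, a retro-Diels-Alder loss of carbon dioxide from the bicyclic adduct of a 2-pyrone and an alkyne; all of them start from the adduct of 2-pyrone, or a 2-pyrone with one group at position 3, 4, 5 or 6, and a disubstituted alkyne; in all they have 11 to 15 non-hydrogen atoms. A barrier counts from the minimum at the reactant end of the path; all energies are electronic, at ωB97M-V/def2-TZVP//B3LYP-D3(BJ)/def2-SVP in the gas phase. Eight of ten barriers of the card lie between 16.9 kcal/mol and 21.3 kcal/mol; the median is 19.2 kcal/mol. With each member left out in turn, the median of the others misses its barrier by 1.9 kcal/mol on the mean and comes within two kcal/mol for 68% of them. This reaction's own estimate, made without it, is 19.2 kcal/mol. The calculation on this reaction itself puts the barrier at 20.7 kcal/mol. Among the card's barriers this one lies inside the span that holds eight of ten. The estimate is 1.5 kcal/mol too low; this miss is smaller than the card's mean error, 1.9 kcal/mol. At the saddle point, for C10-C4 eight of ten of the card's reactions have 1.67 Å to 1.81 Å, the card estimates 1.73 Å, and the calculation gives 1.81 Å; for C9-O5 eight of ten of the card's reactions have 1.88 Å to 1.96 Å, the card estimates 1.93 Å, and the calculation gives 1.91 Å.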